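The bonds to be made and broken are read from the reaction as drawn: `C[CH:7]=[C:3]=O.COc1ccccc1[CH:8]=[O:4]>>COc1ccccc1[C@@H:8]1[C@@H:7](C)[C:3](=O)[O:4]1`. The step drawn here, read from left to right, is a [2+2] cycloaddition of a ketene with a carbonyl compound to a beta-lactone. C7-C8 and C3-O4 are the two new bonds on the product side. No bond between the labelled atoms is lost outright: C7-C3 drops to a single bond, and C8-O4 drops to a single bond. On the left stands the ketene `C[CH:7]=[C:3]=O`, in which C7 is doubly bonded to C3 and C3 is doubly bonded to an oxygen that carries no label. C7 bears a methyl group and one hydrogen, and C3 bears no hydrogen. The other reactant is the aldehyde `COc1ccccc1[CH:8]=[O:4]`, with C8 doubly bonded to O4. C8 bears one hydrogen and a benzene ring, and that ring has a methoxy group on the carbon ortho to the one joined to C8. On the right stands the one product, `COc1ccccc1[C@H:8]1[O:4][C:3](=O)[C@@H:7]1C`, a lactone with a four-membered ring. In it, O4 links C8 to C3, and C3 is the carbonyl carbon of the lactone, doubly bonded to the unlabelled oxygen. C7 and C8 are stereocentres in the product, each with its configuration drawn. A reaction energy is the difference between the separate, relaxed molecules of the two sides; the comparison is of electronic energies in the gas phase; one set of geometries, optimised at B3LYP-D3(BJ)/def2-SVP, serves both levels. This step's reaction energy reads -31.7 kcal/mol at M06-2X/def2-TZVP and -33.8 kcal/mol at ωB97M-V/def2-TZVP: the reaction energy shifts by -2.1 kcal/mol. Within the class, over 383 counted steps, the median shift is -1.7 kcal/mol, with eight of ten between -2.2 kcal/mol and -1.2 kcal/mol; this step is among those counted and lies inside that span. As to a further step of the class, take 1.7 kcal/mol off the value at M06-2X/def2-TZVP, and the result estimates its reaction energy at ωB97M-V/def2-TZVP; the margin is 0.5 kcal/mol, as far as that span reaches from the median; the margin tells how well the one level can stand in for the other in this class, not how accurate either is. Applied to this step, the rule turns -31.7 kcal/mol into -33.4 kcal/mol (less 1.7 kcal/mol), against -33.8 kcal/mol at ωB97M-V/def2-TZVP, a gap of 0.4 kcal/mol, inside the margin.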